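`c1ccc([C:2]2=[CH:9][CH:1]=[CH:5][C@@H:3]2[SiH3:8])nc1`

Si8-C5 forms and Si8-C3 breaks, and in the same step C3-C2 and C1-C9 rise to double bonds, while C5-C1 and C9-C2 drop to single bonds. The whole change, with its atom labels, is `c1ccc([C:2]2=[CH:9][CH:1]=[CH:5][C@@H:3]2[SiH3:8])nc1>>c1ccc([C:2]2=[CH:3][C@@H:5]([SiH3:8])[CH:1]=[CH:9]2)nc1`.

The reactant is `[SiH3:8][C@H:3]1[CH:5]=[CH:1][CH:9]=[C:2]1c1ccccn1`. Its core is a five-membered carbon ring that runs from C2 through C9, C1, C5 and C3 and back to C2, with double bonds drawn between C2 and C9 and between C1 and C5. C3 is the one saturated ring atom. It carries a hydrogen and the silyl group, whose silicon, Si8, bears three hydrogens. C2 carries a pyridine ring, attached through the pyridine carbon next to the nitrogen. C9, C1 and C5 each carry one hydrogen.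

The carbon that holds silicon in the reactant therefore has two ring neighbours. C2 is the one with the pyridyl group on it; C5 is the one on the side away from that group, and it bears only a hydrogen.

The product is `[SiH3:8][C@H:5]1[CH:1]=[CH:9][C:2](c2ccccn2)=[CH:3]1`, an isomer of the reactant, with the same five ring carbons. Its double bonds are drawn between C2 and C3 and between C1 and C9. C5 is now the saturated ring atom, and it carries the silyl group and its hydrogen. The pyridyl group remains on C2, and C3, with its one hydrogen, stands between C2 and C5. The silyl-bearing carbon and the pyridyl-bearing carbon are thus directly bonded in the reactant and separated by one ring atom in the product. The pyridine ring takes part in none of the bond changes. Each structure is drawn with a defined configuration at its saturated ring carbon.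

43 reactions that we have computed ourselves make up a card of this reaction's class: each, as drawn, a [1,5]-sigmatropic shift of a silyl group around a cyclopentadiene ring, each with a path that joins its two ends; all of them are computed here along the path that moves the silyl group from the saturated ring carbon to the neighbouring ring carbon on the side away from the ring's other group, and start from a 5-(dimethylsilyl)cyclopentadiene with a group at position 1, a 5-silylcyclopentadiene with a group at position 1 or a 5-(trimethylsilyl)cyclopentadiene with a group at position 1. A barrier counts from the minimum at the reactant end of the path; all energies are electronic, at ωB97M-V/def2-TZVP//B3LYP-D3(BJ)/def2-SVP in the gas phase. Eight of ten barriers of the card lie between 12.3 kcal/mol and 14.3 kcal/mol; the median is 12.8 kcal/mol. Tried on its own members, each left out in turn, the median of the others misses the calculated barrier by 0.7 kcal/mol on the mean; 91% of these estimates lie within two kcal/mol. This reaction's own estimate, made without it, is 12.8 kcal/mol. The barrier from the calculation itself is 12.9 kcal/mol. That lies inside the span of the card's middle eight tenths. The estimate missed by 0.1 kcal/mol, too low; that is smaller than the card's mean error of 0.7 kcal/mol. At the saddle point, Si8-C5: between 2.14 Å and 2.20 Å in eight of ten of the card's reactions, 2.15 Å by the card's estimate, 2.14 Å in the calculation; Si8-C3: between 2.14 Å and 2.19 Å in eight of ten of the card's reactions, 2.16 Å by the card's estimate, 2.16 Å in the calculation. Judged by how far the bond changes have come, the transition state is central.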